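Which bonds have to be made and broken in this step, `CC(=O)[N-:8][N+:4](C)=[CH2:2].O=C[CH:9]=[CH2:7]>>CC(=O)[N:8]1[N:4](C)[CH2:2][CH2:7][C@H:9]1C=O`?

As drawn, from left to right, this step is a 1,3-dipolar cycloaddition of an azomethine imine to an alkene.

Two bonds are made, C2-C7 and N8-C9, and each one joins the two molecules. Nothing is severed outright, yet two double bonds are gone: C2-N4 drops to a single bond, and C7-C9 drops to a single bond. Now take the left side atom by atom. In the dipole `[CH2:2]=[N+:4](C)[N-:8]C(C)=O`, C2 is a methylene end, doubly bonded to N4. N4 carries a methyl group and a formal positive charge, and it is bonded to N8. N8 carries a formal negative charge and an acetyl group. The partner `[CH2:7]=[CH:9]C=O` has a methylene end, C7, doubly bonded to C9, and C9 carries one hydrogen and a formyl group. On the right side stands one molecule, `CC(=O)[N:8]1[C@H:9](C=O)[CH2:7][CH2:2][N:4]1C`, with a ring of five atoms: N8, N4, C2, C7 and C9. Its N4 and N8 bear no formal charge, C2 and C7 are ring methylene groups, and C9, with its formyl group, is a stereocentre drawn in one configuration.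

Reaction energies are differences between the separate, relaxed molecules of the two sides; one set of geometries, optimised at B3LYP-D3(BJ)/def2-SVP, serves both levels; electronic energies in the gas phase are used throughout. From B3LYP-D3(BJ)/def2-SVP to B3LYP-D3(BJ)/def2-TZVP this step's reaction energy goes from -46.9 kcal/mol to -38.0 kcal/mol: a shift of +8.9 kcal/mol. Within the class, over 238 counted steps, the median shift is +8.8 kcal/mol and eight of ten fall between +8.0 kcal/mol and +10.1 kcal/mol; this step, one of those counted, lies inside that span. For a further step in this class, add 8.8 kcal/mol to its reaction energy at B3LYP-D3(BJ)/def2-SVP to estimate the one at B3LYP-D3(BJ)/def2-TZVP, with a margin of 1.3 kcal/mol (how far that span reaches from its median); the margin tells how well the one level can stand in for the other in this class, not how accurate either is. On this step: -46.9 kcal/mol plus 8.8 kcal/mol gives -38.1 kcal/mol, against -38.0 kcal/mol at B3LYP-D3(BJ)/def2-TZVP, a gap of 0.1 kcal/mol, inside the margin.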